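Let us stand at the board and look at what sits around the reacting atoms in `O=C1CC[N+:5](=[CH2:4])[N-:1]1.CC(=O)OCC[C:9]#[CH:7]>>CC(=O)OCC[C:9]1=[CH:7][N:1]2C(=O)CC[N:5]2[CH2:4]1`. N1 carries the ring carbonyl and is bonded to N5. C4 is a methylene end on N5. C7 holds one hydrogen, and C9 holds a chain of two methylene groups that ends in the ester group. The step drawn here, read from left to right, is a 1,3-dipolar cycloaddition of an azomethine imine to an alkyne. C4-C9 and N1-C7 are the new bonds, C4-N5 drops to a single bond, and C9-C7 goes from the drawn triple bond to a double bond.

What should the structures alone lead us to? The forecaster reasoned that the ring carbonyl stabilises the dipole by spreading the charge on N1. The forecaster judged that an alkyl alkyne is no strong activator. Both points should push the barrier up. The forecaster expected a strong release of energy as two new bonds replace a carbon-carbon pi bond and the dipole's pi system. That release should be tempered by the loss of the dipole's stabilisation.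

Now we need a number. Unless something else is named, barriers are counted from the separated molecules and given in electronic energy, in the gas phase, at ωB97M-V/def2-TZVP//B3LYP-D3(BJ)/def2-SVP. The calculation finds a barrier that comes to 9.6 kcal/mol in electronic energy above the separated molecules at ωB97M-V/def2-TZVP//B3LYP-D3(BJ)/def2-SVP in the gas phase. The blind forecast of 19.0 kcal/mol for the barrier in electronic energy above the separated molecules at ωB97M-V/def2-TZVP//B3LYP-D3(BJ)/def2-SVP in the gas phase came out 9.4 kcal/mol too high.

We go through the kinds of energy one at a time. Next on the board comes a barrier that comes to 11.2 kcal/mol in electronic energy with zero-point energy above the separated molecules at ωB97M-V/def2-TZVP//B3LYP-D3(BJ)/def2-SVP in the gas phase. The enthalpy of activation is the heat taken up at constant pressure on going from the separated molecules to the saddle point. Here we write a barrier that comes to 10.5 kcal/mol in enthalpy above the separated molecules at ωB97M-V/def2-TZVP//B3LYP-D3(BJ)/def2-SVP in the gas phase. Then we find a barrier that comes to 24.8 kcal/mol in free energy (harmonic, 1 atm) above the separated molecules at ωB97M-V/def2-TZVP//B3LYP-D3(BJ)/def2-SVP in the gas phase. Treating the low modes after Grimme brings us to a barrier that comes to 25.3 kcal/mol in free energy (low modes after Grimme, 1 atm) above the separated molecules at ωB97M-V/def2-TZVP//B3LYP-D3(BJ)/def2-SVP in the gas phase. The other standard state gives a barrier that comes to 22.9 kcal/mol in free energy (harmonic, 1 M) above the separated molecules at ωB97M-V/def2-TZVP//B3LYP-D3(BJ)/def2-SVP in the gas phase. With the Grimme treatment once again, we have a barrier that comes to 23.4 kcal/mol in free energy (low modes after Grimme, 1 M) above the separated molecules at ωB97M-V/def2-TZVP//B3LYP-D3(BJ)/def2-SVP in the gas phase.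

Now we hold the geometries and change the method. Keeping the structures of the saddle point and of the minima on both sides as B3LYP-D3(BJ)/def2-SVP gave them, the barrier in electronic energy above the separated molecules in the gas phase is 5.1 kcal/mol at B3LYP-D3(BJ)/def2-SVP, 10.1 kcal/mol at B3LYP-D3(BJ)/def2-TZVP, 11.8 kcal/mol at ωB97X-D/def2-TZVP and 9.6 kcal/mol at ωB97M-V/def2-TZVP. Taking the shifts one at a time, set against B3LYP-D3(BJ)/def2-SVP, B3LYP-D3(BJ)/def2-TZVP//B3LYP-D3(BJ)/def2-SVP raises the barrier, counted from the separated molecules, by 5.0 kcal/mol; both barriers are in electronic energy in the gas phase. On the same footing, set against B3LYP-D3(BJ)/def2-SVP, ωB97X-D/def2-TZVP//B3LYP-D3(BJ)/def2-SVP raises the barrier, counted from the separated molecules, by 6.7 kcal/mol; both barriers are in electronic energy in the gas phase.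

Last come the solvent shifts. We begin with the barrier, counted from the separated molecules, rises by 6.4 kcal/mol on the way from the gas phase into a conductor-like polarizable continuum model of acetonitrile, at B3LYP-D3(BJ)/def2-SVP, in electronic energy. A second model of that medium tells us that the barrier, counted from the separated molecules, rises by 5.9 kcal/mol on the way from the gas phase into the SMD (solvation model based on density) continuum model of acetonitrile, at B3LYP-D3(BJ)/def2-SVP, in electronic energy. In the other solvent, the barrier, counted from the separated molecules, rises by 3.4 kcal/mol on the way from the gas phase into a conductor-like polarizable continuum model of toluene, at B3LYP-D3(BJ)/def2-SVP, in electronic energy. Its second model tells us that the barrier, counted from the separated molecules, rises by 3.0 kcal/mol on the way from the gas phase into the SMD (solvation model based on density) continuum model of toluene, at B3LYP-D3(BJ)/def2-SVP, in electronic energy.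

Where does the step lead? The path gives a reaction energy that comes to -49.2 kcal/mol in electronic energy between the minima at the two ends of the path at B3LYP-D3(BJ)/def2-SVP in the gas phase. The step delivers a reaction energy that comes to -49.6 kcal/mol in electronic energy between the minima at the two ends of the path at ωB97M-V/def2-TZVP//B3LYP-D3(BJ)/def2-SVP in the gas phase. The separated molecules give a reaction energy that comes to -62.1 kcal/mol in electronic energy between the separate, relaxed molecules of the two sides at ωB97M-V/def2-TZVP//B3LYP-D3(BJ)/def2-SVP in the gas phase. On the driving force, the blind forecast of -45.0 kcal/mol for the reaction energy in electronic energy between the separate, relaxed molecules of the two sides at ωB97M-V/def2-TZVP//B3LYP-D3(BJ)/def2-SVP in the gas phase came out 17.1 kcal/mol too high.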